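Look at this reaction with me: `O1C(/C(=C/C[C@H]2[C@@]3(CCC([C@@]([CH:8]=[O:4])([C@H]3CCC2=C)C)=O)C)C=C1)=O.[OH:5][C:6]([C@@H]1CCC[N:9]1[C:10]1CCCC[CH:2]=1)=O>>C1C/[C:10]([C@H:2]([C@H:8]([C@]2(C)C(CC[C@@]3([C@@H]2CCC(=C)[C@H]3C/C=C2\C=COC2=O)C)=O)[OH:4])CC1)=[N+:9]1\[C@@H](CCC1)[C:6]([O-:5])=O`. Which bonds have to be made and broken? C8-C2 forms, O4-H5 forms, and H5-O5 breaks. Meanwhile C10-C2 becomes single, N9-C10 becomes a double bond, and C8-O4 falls to a single bond. Now read the product: O4 carries the former H5, N9 bears a formal positive charge, and O5 bears a formal negative one. The step is an addition of a proline enamine to an aldehyde.

How high is the barrier of this step? And when you say "the barrier", which kind of energy do you mean, and where do you put the zero? Take these one at a time.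

For the first number, gas-phase electronic energy is meant, counted from the separated molecules, except where stated. The source of both geometries and energies is OrbMol v2, a neural network potential. On that footing the step has a barrier of 3.9 kcal/mol, in electronic energy, above the separated molecules. The barrier is that of one starting conformer.

Is electronic energy all you can quote? Go on to free energy. In the treatment of low modes after Grimme, each vibration's entropy lies between that of a harmonic oscillator and that of a free rotor, the softer the vibration the closer to the rotor, while zero-point energy and enthalpy stay harmonic. Here, in free energy (low modes after Grimme, 1 atm and 298 K), the barrier from the isolated molecules stands 17.3 kcal/mol higher than in electronic energy. That gives the step a barrier of 21.2 kcal/mol, in free energy, above the separate molecules.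

Now keep the same saddle point and ask the other question: what happens when you move the zero? Counting from the complex of the two partners instead of the isolated molecules puts 11.1 kcal/mol on the electronic barrier. Written out, this step has a barrier of 15.0 kcal/mol, in electronic energy, above the complex of both partners. Beside it stands a barrier of 17.5 kcal/mol, in free energy, above the two partners' complex.

And what about the product side? This step has a reaction energy of -0.1 kcal/mol, in electronic energy, from one end of the path to the other (counted from the reactants' complex, not from the isolated molecules). The potential imitates ωB97M-V in def2-TZVPD. One shift fitted to DFT on steps of this kind lowered the energy of the saddle point by three tenths of a kcal/mol. The electronic energies include no zero-point energy, and a hydrogen moves in this step.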